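`C[SiH:4](C)[CH2:1][CH:9]=[O:7]>>C[SiH:4](C)[O:7][CH:9]=[CH2:1]`

`C[SiH:4](C)[CH2:1][C:9](c1ccncc1)=[O:7]>>C[SiH:4](C)[O:7][C:9](c1ccncc1)=[CH2:1]`

The pair shown is made of two reactions of a single class: from left to right as drawn, a 1,3-shift of a silyl group from carbon to oxygen each time.

In both reactions the same four atoms carry the change: Si4, C1, C9 and O7. On the left-hand side of each, a dimethylsilyl group stands on the methylene carbon C1, and C1 is joined to the carbonyl carbon C9, with O7 as the carbonyl oxygen: an aldehyde in the hydrogen member, a ketone in the 4-pyridyl member. On the right-hand side of each stands a silyl enol ether: the silyl group sits on O7, O7 is joined to C9, and C1 is a terminal methylene end. Between the two sides, Si4-O7 forms and Si4-C1 breaks. C1-C9 rises to a double bond, and C9-O7 drops to a single bond. The one group changed from member to member is the group on C9: a hydrogen atom in the hydrogen member, and in the 4-pyridyl member a pyridine ring joined through the ring carbon opposite its nitrogen. On both sides this group sits directly on C9, an atom whose bonds to C1 and O7 change. Si4 stands further off from it, across C1 on the left-hand side and across O7 on the right-hand side.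

The four reaction energies are computed at B3LYP-D3(BJ)/def2-SVP for the gas phase; which member has the lower, that is the more negative, reaction energy is said only for differences above 1.0 kcal/mol; neither kind of energy has structures of its own: structures and harmonic frequencies are those of B3LYP-D3(BJ)/def2-SVP; for both members the reaction energy is taken between the reactant and the product, each at its lowest located minimum, right-hand side less left-hand side; free energy is meant at 298.15 K, with each molecule as an ideal gas at 1 atm.

The hydrogen member has a reaction energy of -9.5 kcal/mol in electronic energy, the 4-pyridyl member one of -8.0 kcal/mol, so that the hydrogen member lies 1.5 kcal/mol lower.

In free energy, -8.8 kcal/mol is computed as the reaction energy of the hydrogen member, -7.8 kcal/mol as that of the 4-pyridyl member, 1.0 kcal/mol from each other: no lower member is named.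

Subtracting the hydrogen member's reaction energy from the 4-pyridyl member's gives the energy of a formal exchange: the 4-pyridyl member's reaction forwards, the hydrogen member's backwards.

As the kind of energy changes, the hydrogen member's reaction energy shifts by +0.7 kcal/mol, the 4-pyridyl member's by +0.2 kcal/mol; with its sign, the difference is +1.5 kcal/mol before and +1.0 kcal/mol after the change, 0.5 kcal/mol apart.

Within the class (196 counted pairs from 185 reactions), the median shift of a reaction energy is 0.5 kcal/mol in size, the median change of a difference 0.6 kcal/mol; eight in ten differences change by 1.2 kcal/mol or less; a lower member can be named in electronic energy in 145 pairs: in free energy the same member is lower in 136, the other in none, and the call is too close in 9; this pair was itself counted.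

In the case of one more pair from this class, carry the difference in electronic energy over unchanged; eight times out of ten the difference in free energy lies within 1.2 kcal/mol of that; in 136 of the 145 ranked pairs the lower member stays the same; in this class one reaction energy alone shifts no more than a difference changes: 0.5 kcal/mol against 0.6 kcal/mol in the median; the accuracy of the harmonic treatment is not what these counts test.

Held against that rule, this pair's difference changes by 0.5 kcal/mol, within the rule's 1.2 kcal/mol; the hydrogen member lies lower in electronic energy, while in free energy no lower member can be named.

How often such an estimate holds was counted on some computed cases of the class; for further cases it may hold less often.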